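Question: what happens at the labelled atoms in `[CH:9]#[N+:7][O-:6].c1coc([C:3]#[N:5])n1>>c1coc(-[c:3]2[o:6][n:7][cH:9][n:5]2)n1`, and how high is the barrier of this step?

Answer: in `[CH:9]#[N+:7][O-:6]` the carbon C9 bears one hydrogen as its sole substituent and is triple-bonded to N7. N7 carries the formal positive charge and is singly bonded to O6, which carries the formal negative charge. In `c1coc([C:3]#[N:5])n1` the cyano group, C3 triple-bonded to N5, is attached to a ring carbon that stands between the ring oxygen and the ring nitrogen. That ring has five atoms: three carbons, one oxygen and one nitrogen. The step drawn here, read from left to right, is a 1,3-dipolar cycloaddition of a nitrile oxide to a nitrile.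

The nitrile oxide reacts at its two ends, C9 and O6, with N7 between them. The nitrile reacts at C3 and N5. Two bonds form: C9-N5 joins the hydrogen-bearing carbon to the cyano nitrogen, and O6-C3 joins the oxygen to the cyano carbon. C9-N7, a triple bond in the nitrile oxide, is a double bond in the product when that is drawn with alternating bonds. N5-C3, a triple bond in the nitrile, is a double bond in the same drawing. N7-O6 stands as a single bond in both drawings.

The product `c1coc(-[c:3]2[n:5][cH:9][n:7][o:6]2)n1` holds a new ring made of C3, O6, N7, C9 and N5, and it carries formal charges on neither N7 nor O6. In it, C3 bears O6, N5 and the carbon of the original ring, and C9 keeps its hydrogen and stands between N7 and N5.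

Both barriers count from the separated molecules, at B3LYP-D3(BJ)/def2-SVP in the gas phase, with geometries and harmonic frequencies of that level; in this class two molecules meet at the saddle point. Zero-point energy is what a molecule's vibrations keep at absolute zero; a barrier takes in its change from starting point to saddle point. A correction of +1.2 kcal/mol leads from 12.6 kcal/mol in electronic energy to 13.8 kcal/mol with zero-point energy. 56 reactions counted for the class: a median correction of +0.7 kcal/mol, four in five between +0.4 kcal/mol and +1.2 kcal/mol. For a further reaction of the class: its electronic barrier plus 0.7 kcal/mol, margin 0.5 kcal/mol: enough in at least four of five counted reactions. 12.6 kcal/mol plus 0.7 kcal/mol makes 13.3 kcal/mol; computed: 13.8 kcal/mol; the gap, 0.5 kcal/mol, lies inside the margin.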